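The groups on the reacting atoms can be read straight off the drawing: `COC(=O)c1ccc([C:3](=[O:5])[SiH:2](C)C)cc1>>COC(=O)c1ccc([C:3][O:5][SiH:2](C)C)cc1`. The step drawn here, read from left to right, is a 1,2-shift of silicon from carbon to oxygen in an acylsilane. On the left, C3 has three partners: O5 through a double bond, Si2 through a single bond, and one carbon of a benzene ring. Besides C3, Si2 carries two methyl groups and one hydrogen. O5 has C3 as its sole partner. The benzene ring bears two substituents, para to each other: the carbon C3 at one position and a methyl ester group at the other. The ester carbon is joined directly to the ring, with a double bond to one oxygen and a single bond to a second oxygen that holds a methyl group. Neither side of the drawing has a formal charge. From left to right, Si2-O5 forms and Si2-C3 breaks: silicon passes from C3 to O5. C3-O5 drops to a single bond. O5 then has two partners, C3 and Si2, and it links them as an ether-type oxygen. C3 ends with two bonds drawn, one to the ring carbon and one to O5, and with no hydrogen on it. The product, as drawn, is a carbene with a silyloxy group on the carbene carbon C3 and the ester-bearing ring as its other substituent. Every barrier is taken from the reactant at its lowest located minimum; the barriers told here are electronic energies, all at B3LYP-D3(BJ)/def2-SVP; no structure was relaxed in a solvent model: each such model acts on the gas-phase geometries as they are. This step has a barrier of 36.5 kcal/mol in the gas phase and one of 37.8 kcal/mol in a conductor-like polarizable continuum model of acetonitrile; that makes a shift of +1.3 kcal/mol. Across the 105 steps counted in this class, the median of the shifts is +1.0 kcal/mol, and +0.2 kcal/mol to +1.7 kcal/mol is the span of eight in ten; this step belongs to those counted and lies within that span. For a further step that belongs to this class, its barrier in the gas phase plus 1.0 kcal/mol stands for the one in the conductor-like model of acetonitrile; the margin that goes with the estimate is 0.8 kcal/mol, the farthest that the span runs from its median; the margin takes up the spread of the shift: how near a continuum model comes to a real solvent is another matter; the margin of this class is larger than half of its median shift (0.8 kcal/mol against 1.0 kcal/mol): in eight of ten counted steps the barrier shifts the same way, by +0.2 kcal/mol at one end and +1.7 kcal/mol at the other. This step's barrier by the rule is 36.5 kcal/mol plus 1.0 kcal/mol, which is 37.5 kcal/mol, and the calculation in the conductor-like model of acetonitrile has 37.8 kcal/mol, and that leaves 0.3 kcal/mol, inside the margin; without the 1.0 kcal/mol of the rule the gap is 1.3 kcal/mol.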